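In the step `C[C@H]1[C@H](C(=O)N(C)C)[C@@H:2]2[C:6](=O)[O:3][C@H:5]1[CH:1]=[CH:9]2>>O=[C:6]=[O:3].C[C@H]1[C@H](C(=O)N(C)C)[CH:2]=[CH:9][CH:1]=[CH:5]1`, C2 holds the lactone carbonyl carbon C6 and C5 holds the lactone oxygen O3. The dimethylamide group stands on the ring carbon next to C2, and the methyl group stands on the ring carbon next to C5. The double bond C9-C1 spans C2 and C5.

As drawn, from left to right, this step is a retro-Diels-Alder loss of carbon dioxide from the bicyclic adduct of a 2-pyrone and an alkene.

Two bonds break, C2-C6 and C5-O3. C2-C9 and C1-C5 rise to double bonds, C9-C1 drops to a single bond, and O3-C6 rises to a double bond.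

The forecaster reasoned that opening the locked bicyclic lactone would release energy. It argued that the strong double bonds of carbon dioxide and the conjugation of the diene would favour the products. The step should run downhill, and it should still need a climb because two sigma bonds would have to stretch before the new pi bonds took shape. The forecaster judged the carbon-oxygen bond the weaker of the two, and it expected that bond to lead. A lead of that kind should ease the climb against an all-carbon framework. The forecaster assumed that the methyl group and the dimethylamide group would have only small effects.

The calculation now takes over from the structures: what follows is electronic energy at ωB97M-V/def2-TZVP on geometries from B3LYP-D3(BJ)/def2-SVP in the gas phase wherever nothing else is named, with each barrier counted from the reactant at its lowest located minimum. The climb to the saddle point comes out as a barrier in electronic energy above the reactant at its lowest located minimum at ωB97M-V/def2-TZVP//B3LYP-D3(BJ)/def2-SVP in the gas phase that comes to 38.4 kcal/mol. The blind forecast of 30.0 kcal/mol for the barrier in electronic energy above the reactant at its lowest located minimum at ωB97M-V/def2-TZVP//B3LYP-D3(BJ)/def2-SVP in the gas phase lies 8.4 kcal/mol under the calculated value.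

Five levels can stand side by side on one set of geometries. With the saddle point and the minima on both sides kept as optimised at B3LYP-D3(BJ)/def2-SVP, the barrier in electronic energy above the reactant at its lowest located minimum in the gas phase comes to 31.7 kcal/mol at B3LYP-D3(BJ)/def2-SVP, 29.2 kcal/mol at B3LYP-D3(BJ)/def2-TZVP, 40.7 kcal/mol at M06-2X/6-31G(d), 35.4 kcal/mol at PBE0-D3(BJ)/def2-TZVP and 38.4 kcal/mol at ωB97M-V/def2-TZVP. Each shift is counted from the level of the geometries. Going from B3LYP-D3(BJ)/def2-SVP to B3LYP-D3(BJ)/def2-TZVP//B3LYP-D3(BJ)/def2-SVP, in electronic energy in the gas phase, lowers the barrier, counted from the reactant at its lowest located minimum, by 2.5 kcal/mol. In the other direction, going from B3LYP-D3(BJ)/def2-SVP to PBE0-D3(BJ)/def2-TZVP//B3LYP-D3(BJ)/def2-SVP, in electronic energy in the gas phase, raises the barrier, counted from the reactant at its lowest located minimum, by 3.7 kcal/mol. Likewise, going from B3LYP-D3(BJ)/def2-SVP to M06-2X/6-31G(d)//B3LYP-D3(BJ)/def2-SVP, in electronic energy in the gas phase, raises the barrier, counted from the reactant at its lowest located minimum, by 9.0 kcal/mol.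

What remains is where the step leads. The path has a reaction energy of -7.5 kcal/mol in electronic energy between the minima at the two ends of the path at ωB97M-V/def2-TZVP//B3LYP-D3(BJ)/def2-SVP in the gas phase. It also has a reaction energy of -10.2 kcal/mol in electronic energy between the minima at the two ends of the path at B3LYP-D3(BJ)/def2-SVP in the gas phase. The separated products give a reaction energy of -2.2 kcal/mol in electronic energy between the separate, relaxed molecules of the two sides at ωB97M-V/def2-TZVP//B3LYP-D3(BJ)/def2-SVP in the gas phase. The blind forecast of -14.0 kcal/mol for the reaction energy in electronic energy between the separate, relaxed molecules of the two sides at ωB97M-V/def2-TZVP//B3LYP-D3(BJ)/def2-SVP in the gas phase lies 11.8 kcal/mol under the calculated value.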